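A: Start with what the forecaster could see. It had the two drawn structures, `C=C[C@@H](OC#N)C(=O)CC` and `CCC(=O)/C=C\CN=C=O`, the list of bonds that change, and the method. It had none of the computed numbers.

B: Read me the drawn change.

A: With labels the step is `CCC(=O)[C@@H:3]([CH:5]=[CH2:7])[O:4][C:1]#[N:2]>>CCC(=O)/[CH:3]=[CH:5]\[CH2:7][N:2]=[C:1]=[O:4]`. N2-C7 forms and O4-C3 breaks. C3-C5 rises to a double bond and C5-C7 drops to a single bond. On the cyanate side, C1-O4 rises to a double bond, and the triple bond N2-C1 ends as a double bond in the isocyanate group.

B: And the atoms involved close a ring at the saddle point?

A: Yes, a ring of six atoms: O4, C1, N2, C7, C5, C3. The ketone carbonyl group is s-cis to the developing C3-C5 double bond.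

B: How did the forecaster get from there to a barrier?

A: The forecaster reasoned that the ketone group on C3 should help. It thought the growing C3-C5 double bond would conjugate with the carbonyl group already at the saddle point, which should bring the barrier under that of an unsubstituted allyl cyanate. It also expected the s-cis arrangement to add hardly any cost.

B: What about the position of the saddle point?

A: The forecaster judged the isocyanate to be much the more stable isomer, so it expected a strongly exothermic step. From that the forecaster inferred that the transition state would be early. The breaking carbon-oxygen bond should then be stretched only in part, and the new nitrogen-carbon bond was expected to be still long.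

B: Good. Now the optimised saddle point, starting with the breaking bond.

A: The path begins with O4-C3 measuring 1.47 Å at the reactant end of the path, and the saddle point has O4-C3 measuring 1.97 Å at the transition state. The forecast of 1.98 Å for O4-C3 is 0.01 Å longer than the calculated value and counts as a hit.

B: Then the forming bond.

A: The optimised structure shows N2-C7 measuring 2.56 Å; the path closes with N2-C7 measuring 1.44 Å at the product end of the path. On this distance, the blind forecast of 2.15 Å for N2-C7 at the transition state is 0.41 Å shorter than the calculated value.

B: Lengths are one gauge. How far have the two bonds come electronically?

A: A convention is needed here: by bond order is meant the Wiberg bond order in the IAO basis, by charge the IAO charge, at B3LYP-D3(BJ)/def2-SVP. In the calculation, O4-C3 stands at 56% of its change in bond order at the transition state, and N2-C7 stands at 14% of its change in bond order. Over the pair, the two forming and breaking bonds have made 35% of their change in bond order on average.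

B: Which answers the question of position?

A: The blind forecast that the transition state would be early holds: the transition state is early.

B: Is it a proper saddle point, and does the motion involve both bonds?

A: The frequency analysis has a single imaginary frequency of 253i cm-1. Within that mode, of the stretching of the two forming and breaking bonds in the imaginary mode, O4-C3 makes up 53%.

B: Then the energies. How are they counted?

A: As follows: barriers are counted from the minimum at the reactant end of the path; unless something else is named they are given in electronic energy, in the gas phase, at ωB97X-D/def2-TZVP//B3LYP-D3(BJ)/def2-SVP. Between the two ends the calculation gives a -33.1 kcal/mol reaction energy in electronic energy between the minima at the two ends of the path at ωB97X-D/def2-TZVP//B3LYP-D3(BJ)/def2-SVP in the gas phase.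

B: And the climb?

A: The saddle point stands at a barrier of 17.8 kcal/mol in electronic energy above the minimum at the reactant end of the path at ωB97X-D/def2-TZVP//B3LYP-D3(BJ)/def2-SVP in the gas phase. For the height, the blind forecast of 23.0 kcal/mol for the barrier in electronic energy above the minimum at the reactant end of the path at ωB97X-D/def2-TZVP//B3LYP-D3(BJ)/def2-SVP in the gas phase lies 5.2 kcal/mol over the calculated value.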